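`C/[N:1]=[N+:6](\C)[N-:8]C(=O)C(F)(F)F.O=[N+]([O-])[CH:4]=[CH2:5]`

A methyl group sits on N1 and another on N6 of the azimine `C/[N:1]=[N+:6](\C)[N-:8]C(=O)C(F)(F)F`, and N8, at the other end of this three-nitrogen chain, carries a trifluoroacetyl group through its carbonyl carbon. In the drawing, a double bond joins N1 to N6, N6 bears a formal positive charge and N8 a formal negative charge. The alkene `O=[N+]([O-])[CH:4]=[CH2:5]` has a nitro group and one hydrogen on C4, and C5 is a methylene end. The product is drawn as `C[N:1]1[N:6](C)[N:8](C(=O)C(F)(F)F)[C@H:4]([N+](=O)[O-])[CH2:5]1`. As drawn, from left to right, this step is a 1,3-dipolar cycloaddition of an azimine to an alkene. Two bonds form, each joining a terminal nitrogen of the azimine to a carbon of the alkene. N1-C5 closes between the methyl-bearing nitrogen and the methylene end. N8-C4 closes between the acylated nitrogen and the carbon that bears the nitro group. The C5-C4 double bond drops to a single bond, and the N1-N6 double bond drops to a single bond. The formal charges on N6 and N8 are absent from the product, in which N1, N6, N8, C4 and C5 make up a saturated five-membered ring. C4 is a stereocentre as drawn, with a hydrogen, the nitro group, N8 and C5 as its four substituents. The transition state is exo, with the nitro group as the reference group. The structures are the gas-phase ones throughout, and a solvent model is laid on them in single-point calculations; barriers are heights above the separated molecules; every barrier here is an electronic energy at B3LYP-D3(BJ)/def2-SVP. For this step the calculation gives a barrier of 6.3 kcal/mol in the gas phase and of 6.6 kcal/mol in a conductor-like polarizable continuum model of acetonitrile: a change of +0.3 kcal/mol. With 203 steps of this class counted, the shifts centre on a median of +4.1 kcal/mol, with eight of ten inside +1.7 kcal/mol to +6.3 kcal/mol; this step is one of the counted; it lies below that span. With a further step of the class in view, the barrier in the conductor-like model of acetonitrile is estimated as the one in the gas phase plus 4.1 kcal/mol; that estimate has a margin of 2.4 kcal/mol (so far does the span reach from its median); no error of a continuum model is in that margin, only the spread of the shift; the margin of this class is larger than half of its median shift (2.4 kcal/mol against 4.1 kcal/mol): in eight of ten counted steps the barrier shifts the same way, by +1.7 kcal/mol at one end and +6.3 kcal/mol at the other. For the step at hand, 6.3 kcal/mol plus 4.1 kcal/mol gives 10.4 kcal/mol; the barrier computed in the conductor-like model of acetonitrile is 6.6 kcal/mol; the gap, 3.8 kcal/mol, lies outside the margin; had nothing been added, only 0.3 kcal/mol would lie between the two: this step is served better without the rule. This step's gas-phase barrier is better taken from ωB97M-V/def2-TZVP, which on the same geometries gives 13.6 kcal/mol.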